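The ring of reacting atoms at the saddle point has five members, and this is the reaction that brings them together: `c1csc([C:8]#[N+:4][O-:9])c1.O=C[CH:5]=[CH2:2]>>O=C[C@H:5]1[O:9][N:4]=[C:8](c2cccs2)[CH2:2]1`.

As drawn, from left to right, this step is a 1,3-dipolar cycloaddition of a nitrile oxide to an alkene.

I read the left side one molecule at a time. In the first, C8 carries the thiophene ring and is joined to N4 by a triple bond, N4 carries the plus charge, and O9 carries the minus charge. In the second, C2 is the methylene end of the double bond, and C5, the other end, carries the aldehyde group. On the right, those five atoms stand in a closed ring, and the thiophene ring and the aldehyde group are still in place. Two bonds form: C8-C2 and O9-C5. C2-C5 drops to a single bond, and C8-N4 is drawn double in the product. The saddle point is s-cis: the carbonyl oxygen lies on the same side of its bond to C5 as the double bond C2-C5.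

The saddle point and the minima on both sides were optimised at B3LYP-D3(BJ)/def2-SVP in the gas phase, and every other level is a single point on those geometries. Two questions are open for me. How high is the barrier to this ring closure? And how far does that number differ from one level to the next?

Energies are given in electronic energy at B3LYP-D3(BJ)/def2-SVP in the gas phase and a barrier is counted from the separated molecules, unless something else is named.

Take the dispersion term on its own to start with. At B3LYP-D3(BJ)/def2-SVP, in electronic energy, the D3(BJ) dispersion term lowers the barrier, counted from the separated molecules, by 6.7 kcal/mol. Next comes a level with another basis set: in electronic energy in the gas phase, the change from B3LYP-D3(BJ)/def2-SVP to B3LYP/6-31G(d)//B3LYP-D3(BJ)/def2-SVP raises the barrier, counted from the separated molecules, by 5.5 kcal/mol (this shift includes the effect of dropping the dispersion correction). With another functional on the same basis set as the geometry's level, in electronic energy in the gas phase, the change from B3LYP-D3(BJ)/def2-SVP to ωB97X-D/def2-SVP//B3LYP-D3(BJ)/def2-SVP raises the barrier, counted from the separated molecules, by 3.8 kcal/mol. Two levels remain, and they share one basis set. For the first of them, in electronic energy in the gas phase, the change from B3LYP-D3(BJ)/def2-SVP to M06-2X/def2-TZVP//B3LYP-D3(BJ)/def2-SVP raises the barrier, counted from the separated molecules, by 7.5 kcal/mol. For the second, in electronic energy in the gas phase, the change from B3LYP-D3(BJ)/def2-SVP to PBE0-D3(BJ)/def2-TZVP//B3LYP-D3(BJ)/def2-SVP raises the barrier, counted from the separated molecules, by 2.6 kcal/mol.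

Now for the barriers themselves, in the same order. The starting value from the calculation is a barrier of 5.9 kcal/mol in electronic energy above the separated molecules at B3LYP-D3(BJ)/def2-SVP in the gas phase. Next in the row stand a barrier of 12.6 kcal/mol in electronic energy above the separated molecules at B3LYP/def2-SVP//B3LYP-D3(BJ)/def2-SVP in the gas phase and a barrier of 11.4 kcal/mol in electronic energy above the separated molecules at B3LYP/6-31G(d)//B3LYP-D3(BJ)/def2-SVP in the gas phase. Then comes a barrier of 9.7 kcal/mol in electronic energy above the separated molecules at ωB97X-D/def2-SVP//B3LYP-D3(BJ)/def2-SVP in the gas phase. The last two single points give a barrier of 13.4 kcal/mol in electronic energy above the separated molecules at M06-2X/def2-TZVP//B3LYP-D3(BJ)/def2-SVP in the gas phase and a barrier of 8.5 kcal/mol in electronic energy above the separated molecules at PBE0-D3(BJ)/def2-TZVP//B3LYP-D3(BJ)/def2-SVP in the gas phase.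

Where does the product side stand against the two starting molecules? The calculation ends on a reaction energy that comes to -40.8 kcal/mol in electronic energy between the separate, relaxed molecules of the two sides at B3LYP-D3(BJ)/def2-SVP in the gas phase. In the same row of levels come a reaction energy that comes to -34.6 kcal/mol in electronic energy between the separate, relaxed molecules of the two sides at B3LYP/def2-SVP//B3LYP-D3(BJ)/def2-SVP in the gas phase and a reaction energy that comes to -38.5 kcal/mol in electronic energy between the separate, relaxed molecules of the two sides at B3LYP/6-31G(d)//B3LYP-D3(BJ)/def2-SVP in the gas phase. Then come a reaction energy that comes to -47.9 kcal/mol in electronic energy between the separate, relaxed molecules of the two sides at ωB97X-D/def2-SVP//B3LYP-D3(BJ)/def2-SVP in the gas phase and a reaction energy that comes to -44.9 kcal/mol in electronic energy between the separate, relaxed molecules of the two sides at M06-2X/def2-TZVP//B3LYP-D3(BJ)/def2-SVP in the gas phase. The row closes with a reaction energy that comes to -45.3 kcal/mol in electronic energy between the separate, relaxed molecules of the two sides at PBE0-D3(BJ)/def2-TZVP//B3LYP-D3(BJ)/def2-SVP in the gas phase.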